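Look at what sits on the reacting atoms, because everything here starts there. In `Cl[C:7]([CH:3]=[CH2:1])=[CH2:9]` the chlorine stands on C7, the methylene end C9 is bonded to C7, and the other methylene end, C1, is bonded to C3. In `FC[CH:4]=[O:8]` the carbonyl carbon C4 carries the fluoromethyl group and a double bond to O8.

What can these two partners do? They need one new carbon-carbon bond and one new carbon-oxygen bond. Which end of the chain meets which end of the carbonyl group? That is the fork. The meta paths run `Cl[C:7]([CH:3]=[CH2:1])=[CH2:9].FC[CH:4]=[O:8]>>FC[C@@H:4]1[CH2:9][C:7](Cl)=[CH:3][CH2:1][O:8]1`: C9-C4 forms and C1-O8 forms. The para paths run `Cl[C:7]([CH:3]=[CH2:1])=[CH2:9].FC[CH:4]=[O:8]>>FC[C@@H:4]1[CH2:1][CH:3]=[C:7](Cl)[CH2:9][O:8]1`: C1-C4 forms and C9-O8 forms. Each connection comes in two shapes, exo and endo, so you have four paths by name: exo meta, exo para, endo para and endo meta. In each of them C4-O8, C1-C3 and C7-C9 drop to single bonds and C7-C3 rises to a double bond.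

What would you expect from the structures alone? The forecaster reasoned that the para paths would keep the fluoromethyl group and the chlorine apart. It reasoned that the meta paths would bring C4 up against C9 beside the chlorine, and that this would cost repulsion between the two halogen-bearing fragments. The forecaster expected that both meta paths would lie above both para paths. The forecaster thought that the aldehyde would gain nothing from an endo orientation, so it expected that exo would lie slightly below endo within each pair.

The level is ωB97M-V/def2-TZVP//B3LYP-D3(BJ)/def2-SVP in the gas phase, the energies are given in electronic energy and a barrier is counted from the separated molecules, unless something else is named. The blind forecast that the barriers would rise in the order the exo para path, the endo para path, the exo meta path and the endo meta path does not hold: in rising order of the barrier in electronic energy above the separated molecules at ωB97M-V/def2-TZVP//B3LYP-D3(BJ)/def2-SVP in the gas phase: the endo meta path, 21.2 kcal/mol; the exo meta path, 22.9 kcal/mol, and the endo para path, 23.8 kcal/mol, about the same; the exo para path, 25.7 kcal/mol.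

What do the saddle points look like? Start with the measure: by bond order is meant the Wiberg bond order in the IAO basis, at B3LYP-D3(BJ)/def2-SVP. The exo meta path shows 2.01 Å for C9-C4 and 2.10 Å for C1-O8 at the transition state of the exo meta path. On average the two forming bonds stand at 40% of their change in bond order, and the transition state of the exo meta path is early. At the transition state of the exo meta path, C9-C4 is further along than C1-O8.

Next comes the exo para path, with 2.06 Å for C1-C4 and 2.04 Å for C9-O8 at the transition state of the exo para path. On average the two forming bonds stand at 41% of their change in bond order, and the transition state of the exo para path is central.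

The endo para path has 2.03 Å for C1-C4 and 2.04 Å for C9-O8 at the transition state of the endo para path. On average the two forming bonds stand at 42% of their change in bond order, and the transition state of the endo para path is central.

The endo meta path comes to 2.02 Å for C9-C4 and 2.08 Å for C1-O8 at the transition state of the endo meta path. On average the two forming bonds stand at 40% of their change in bond order, and the transition state of the endo meta path is central.

Now take the two meta paths as a pair. The endo meta path is favoured over the exo meta path, of the paths computed. Put as a gap, the barrier in electronic energy above the separated molecules at ωB97M-V/def2-TZVP//B3LYP-D3(BJ)/def2-SVP in the gas phase of the endo meta path lies 1.7 kcal/mol below that of the exo meta path. Across all four paths you have a range of 4.5 kcal/mol between the lowest and the highest value of the barrier in electronic energy above the separated molecules at ωB97M-V/def2-TZVP//B3LYP-D3(BJ)/def2-SVP in the gas phase in the series.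

What about the two ends of each path, the separate molecules and the ring? In rising order of the reaction energy in electronic energy between the separate, relaxed molecules of the two sides at ωB97M-V/def2-TZVP//B3LYP-D3(BJ)/def2-SVP in the gas phase: the endo meta path, -30.8 kcal/mol, and the exo meta path, -30.8 kcal/mol, and the endo para path, -30.5 kcal/mol, and the exo para path, -30.5 kcal/mol, about the same.

How evenly do the two forming bonds develop at each saddle point? In rising order of the synchronicity at the transition state: the exo meta path, 0.80, and the endo meta path, 0.82, about the same; the endo para path, 0.88, and the exo para path, 0.89, about the same.

Two figures at B3LYP-D3(BJ)/def2-SVP complete the meta pair: the exo meta path has a 17.0 kcal/mol barrier in electronic energy above the separated molecules at B3LYP-D3(BJ)/def2-SVP in the gas phase on the exo meta path, and the endo meta path has a 15.0 kcal/mol barrier in electronic energy above the separated molecules at B3LYP-D3(BJ)/def2-SVP in the gas phase on the endo meta path.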